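In `[N-:9]=[N+:2]=[O:5].COC(=O)C[C:3]#[CH:4]>>COC(=O)C[c:3]1[n:9][n:2][o:5][cH:4]1`, a methylene group sits on C3 and a hydrogen on C4.

As drawn, from left to right, this step is a 1,3-dipolar cycloaddition of nitrous oxide to an alkyne.

Which molecules stand on the left side? One is the three-atom chain `[N-:9]=[N+:2]=[O:5]`, whose end atoms are N9, with a formal negative charge, and O5; the middle atom N2 has a formal positive charge. The other is `COC(=O)C[C:3]#[CH:4]`, whose triple bond joins the alkyne carbons C3 and C4. The methylene group on C3 is attached to a carbonyl carbon bearing a methoxy group, and this unit is a methyl ester.

What stands on the right side? A single molecule, `COC(=O)C[c:3]1[n:9][n:2][o:5][cH:4]1`, holding a ring of five atoms: C3, N9, N2, O5 and C4 in that order, with C4 bonded back to C3. The formal charges of the chain are absent from its drawing.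

Which bonds are new, and which are gone? Two bonds are new: O5-C4 forms and N9-C3 forms. No bond breaks. The triple bond C4-C3 of the left side is a ring bond on the right side, between the carbon with the hydrogen and the carbon with the methylene group.

The comparison is of electronic energies in the gas phase; both levels are run on one set of geometries, from B3LYP-D3(BJ)/def2-SVP; each reaction energy is taken between the separate, relaxed molecules of the two sides. This step's reaction energy is -43.5 kcal/mol at B3LYP/def2-SVP and -47.5 kcal/mol at B3LYP-D3(BJ)/def2-SVP: a shift of -4.0 kcal/mol. In this class, with 119 steps counted, the shift has its median at -4.3 kcal/mol; -6.0 kcal/mol to -3.9 kcal/mol holds eight of ten; among those counted, this step lies inside that span. As to a further step of the class, the class's rule gives that step's reaction energy at B3LYP-D3(BJ)/def2-SVP as the one at B3LYP/def2-SVP less 4.3 kcal/mol, usually to within 1.7 kcal/mol, as far as that span reaches from the median; it is the shift's spread that the margin measures: how near either level comes to the true value is another matter. Worked on this step, -43.5 kcal/mol less 4.3 kcal/mol makes -47.8 kcal/mol, against -47.5 kcal/mol at B3LYP-D3(BJ)/def2-SVP; the difference, 0.3 kcal/mol, is inside the margin; the rule aside, 4.0 kcal/mol separates the value at B3LYP/def2-SVP from the value at B3LYP-D3(BJ)/def2-SVP.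

How often such an estimate holds was counted on some computed cases of the class; for further cases it may hold less often.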